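The bonds to be made and broken in `C[C:5](C)(/[CH:6]=[CH:8]/C#N)[S:4][C:7]#[N:9]>>C[C:5](C)=[CH:6][C@H:8](C#N)[N:9]=[C:7]=[S:4]` are N9-C8, which forms, and S4-C5, which breaks. As drawn, from left to right, this step is a [3,3]-sigmatropic rearrangement of an allylic cyanate or thiocyanate to an isocyanate or isothiocyanate.

What does each side look like? On the left, C5 carries two methyl groups, S4 and the alkene carbon C6. S4 is joined to C7, and C7 ends in the nitrogen N9. The cyano group stands on C8, the other end of the alkene. On the right, C5 still carries its two methyl groups, its bond to S4 is gone, and the alkene now lies between C5 and C6. C8 bears a hydrogen, the cyano group and N9, and the chain N9, C7, S4 is drawn with two double bonds.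

Which other bonds change along the way? C5-C6 rises to a double bond. C6-C8 drops to a single bond. C7-S4 rises to a double bond. N9-C7 is drawn triple on the left and double on the right. At the transition state the reacting atoms form a ring of six atoms: S4, C5, C6, C8, N9 and C7.

How high is the saddle point between these two structures? One saddle point can carry several correct numbers, so the question opens into others. From which starting point is the climb counted? At which level is the energy taken? In which medium?

A frame comes ahead of any number: the level is ωB97M-V/def2-TZVP//B3LYP-D3(BJ)/def2-SVP in the gas phase, the energies are given in electronic energy and a barrier is counted from the reactant at its lowest located minimum, unless something else is named. For this saddle point the calculation finds a barrier of 28.3 kcal/mol at ωB97M-V/def2-TZVP//B3LYP-D3(BJ)/def2-SVP in the gas phase, in electronic energy, above the reactant at its lowest located minimum.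

Does the starting point change the figure? The path has a minimum of its own at its reactant end. The saddle point has a barrier of 28.4 kcal/mol at ωB97M-V/def2-TZVP//B3LYP-D3(BJ)/def2-SVP in the gas phase, in electronic energy, above the minimum at the reactant end of the path.

What do other levels make of the same structures? Keeping the structures of the saddle point and of the minima on both sides as B3LYP-D3(BJ)/def2-SVP gave them, the barrier in electronic energy above the reactant at its lowest located minimum in the gas phase is 18.3 kcal/mol at B3LYP-D3(BJ)/def2-SVP, 17.7 kcal/mol at B3LYP-D3(BJ)/6-31G(d), 27.2 kcal/mol at ωB97X-D/def2-TZVP and 28.3 kcal/mol at ωB97M-V/def2-TZVP.

Two shifts start from the level that supplied the geometries. For one pair of levels, going from B3LYP-D3(BJ)/def2-SVP to B3LYP-D3(BJ)/6-31G(d)//B3LYP-D3(BJ)/def2-SVP, in electronic energy in the gas phase, moves the barrier, counted from the reactant at its lowest located minimum, by 0.6 kcal/mol: the two values count as about the same. For another pair, going from B3LYP-D3(BJ)/def2-SVP to ωB97X-D/def2-TZVP//B3LYP-D3(BJ)/def2-SVP, in electronic energy in the gas phase, raises the barrier, counted from the reactant at its lowest located minimum, by 8.9 kcal/mol.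

The medium comes last. What happens to the barrier once a continuum surrounds the molecule? For one solvent, going from the gas phase to a conductor-like polarizable continuum model of acetonitrile at B3LYP-D3(BJ)/def2-SVP, in electronic energy, moves the barrier, counted from the reactant at its lowest located minimum, by 0.3 kcal/mol: the two values count as about the same, and going from the gas phase to the SMD (solvation model based on density) continuum model of acetonitrile at B3LYP-D3(BJ)/def2-SVP, in electronic energy, moves the barrier, counted from the reactant at its lowest located minimum, by 0.7 kcal/mol: the two values count as about the same. For the other solvent, going from the gas phase to a conductor-like polarizable continuum model of toluene at B3LYP-D3(BJ)/def2-SVP, in electronic energy, moves the barrier, counted from the reactant at its lowest located minimum, by 0.2 kcal/mol: the two values count as about the same, and going from the gas phase to the SMD (solvation model based on density) continuum model of toluene at B3LYP-D3(BJ)/def2-SVP, in electronic energy, moves the barrier, counted from the reactant at its lowest located minimum, by 0.6 kcal/mol: the two values count as about the same.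

Where does the step lead? The step has a reaction energy of 1.9 kcal/mol at ωB97M-V/def2-TZVP//B3LYP-D3(BJ)/def2-SVP in the gas phase, in electronic energy, between the minima at the two ends of the path. The path shows a reaction energy of -4.4 kcal/mol at B3LYP-D3(BJ)/def2-SVP in the gas phase, in electronic energy, between the minima at the two ends of the path.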